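The groups on the reacting atoms can be read straight off the drawing: `CC(=O)[N-:2][N+:4](C)=[CH2:6].CO/[CH:8]=[CH:7]/C>>CO[C@H:8]1[N:2](C(C)=O)[N:4](C)[CH2:6][C@@H:7]1C`. The step drawn here, read from left to right, is a 1,3-dipolar cycloaddition of an azomethine imine to an alkene.

On the left stands the azomethine imine, a chain of three atoms: C6, N4 and N2. N2 carries the formal negative charge and an acetyl group, with the carbonyl carbon of that group bonded directly to N2. N4 carries the formal positive charge and a methyl group, and it is double-bonded to C6. C6 is a methylene end with two hydrogens and no other group. The partner is an alkene with its double bond between C7 and C8. C8 bears a methoxy group, attached through oxygen, and one hydrogen. C7 bears a methyl group and one hydrogen. The methoxy and methyl groups are drawn trans across that double bond.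

The labels pair the ends of the chain with the alkene carbons: C6 goes with the methyl-bearing C7, and N2 with the methoxy-bearing C8. The C6-C7 bond forms, and the N2-C8 bond forms in the same step. C6-N4 drops to a single bond, and C7-C8 drops to a single bond.

New in the product is a five-membered ring of three carbons and two neighbouring nitrogens, with neither formal charge remaining. The acetyl group stays on N2 and the methyl group on N4, while C7 and C8 are now stereocentres, each drawn with a defined configuration.

The geometries come from B3LYP-D3(BJ)/def2-SVP; the barriers, electronic energies in the gas phase, count from the separated molecules. This step's numbers are for its endo transition state. Endo and exo go by the alkene's methyl group here, and not by its ether group. This step's barrier reads 14.1 kcal/mol at M06-2X/def2-TZVP and 13.5 kcal/mol at ωB97M-V/def2-TZVP, a move by -0.6 kcal/mol. In its class, 95 steps computed alike, the same change comes to -0.2 kcal/mol in the median and to between -0.7 kcal/mol and +0.1 kcal/mol in eight of ten: this step lies inside that span. The class's median move, -0.2 kcal/mol, is small: what counts on a next step of this class computed alike is the allowance: the barrier at M06-2X/def2-TZVP with the median added came within 0.5 kcal/mol of the barrier at ωB97M-V/def2-TZVP in eight of ten or more of these steps. This step's own sum, 13.9 kcal/mol, misses its barrier at ωB97M-V/def2-TZVP by 0.4 kcal/mol: within the allowance.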